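In the alkyne `CC(C)(C(F)(F)F)[C:7]#[CH:3]`, the terminal carbon C3 bears one hydrogen, and C7 bears a quaternary carbon with two methyl groups and a trifluoromethyl group. That quaternary carbon stands directly on C7, and C3 carries no substituent beyond its hydrogen. In the sulfenic acid `C[S:9][OH:5]`, S9 bears a methyl group and O5, and O5 bears H5. The product as drawn is `CC(C)(C(F)(F)F)[C:7](=[CH2:3])[S@@:9](C)=[O:5]`. As drawn, from left to right, this step is a syn addition of a sulfenic acid to an alkyne over five centres, giving the vinyl sulfoxide.

Of the bonds that the drawing changes, two form and one breaks. O5-H5 breaks and C3-H5 forms, which places the hydroxyl hydrogen of the acid on the terminal carbon. C7-S9 forms, which joins the sulfur of the acid to the alkyne carbon bearing the quaternary centre. C3-C7, drawn triple in the alkyne, is drawn double in the product. New in the product is a methylene end at C3, with the former H5 as one of its two hydrogens. C7 now bears S9 beside the quaternary carbon, and S9 bears the methyl group, C7 and O5, with the bond to oxygen drawn double and one configuration drawn at sulfur.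

The class here is one where two molecules meet at the saddle point; the barriers stand above the separated molecules, and B3LYP-D3(BJ)/def2-SVP supplied energies, geometries and harmonic frequencies, for ideal gases at 298.15 K, 1 atm each. To the electronic barrier are added the changes in zero-point energy and thermal enthalpy and the entropy term, which is minus the temperature times the change in entropy. On this step a correction of +11.2 kcal/mol links the electronic barrier, 6.9 kcal/mol, to the barrier in free energy, 18.1 kcal/mol. By itself the entropy term is +13.3 kcal/mol: two molecules that moved freely are one unit at the saddle point, and that motion is now vibration. The median of the corrections over 338 counted steps of this class is +10.7 kcal/mol; between +9.4 kcal/mol and +12.2 kcal/mol lie four of five; the step told here lies inside that range. Adding 10.7 kcal/mol to the electronic barrier of each of these steps gave the one in free energy to within 1.5 kcal/mol in at least four cases in five: the margin to keep. Here: 6.9 kcal/mol plus 10.7 kcal/mol makes 17.6 kcal/mol, against 18.1 kcal/mol computed: 0.5 kcal/mol apart, inside the margin.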